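`CCOC(=O)[C@@H:3]([CH:4]=[CH2:7])[O:5][C:2](C(Cl)(Cl)Cl)=[NH:1]`

N1-C7 has to form and O5-C3 has to break in `CCOC(=O)[C@@H:3]([CH:4]=[CH2:7])[O:5][C:2](C(Cl)(Cl)Cl)=[NH:1]>>CCOC(=O)/[CH:3]=[CH:4]/[CH2:7][NH:1][C:2](C(Cl)(Cl)Cl)=[O:5]`.

As drawn, from left to right, this step is a [3,3]-sigmatropic rearrangement of an allylic imidate to an amide (the Overman type).

C2-O5 rises to a double bond and N1-C2 drops to a single bond. On the carbon side, C3-C4 rises to a double bond and C4-C7 drops to a single bond.

Reactant: C3 is a stereocentre carrying a hydrogen, the ethyl ester group, O5 and the vinyl group, in which C4 is the inner carbon and C7 the terminal methylene. O5 joins C3 to C2, and C2 bears the trichloromethyl group. N1 is the imine nitrogen on C2, with one hydrogen.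

Product: an open chain, with the ester group on C3 and with that group and C7 drawn trans across C3-C4. C3 is no stereocentre here. C7 is a methylene between C4 and N1, and O5 is the carbonyl oxygen of the amide, on C2 next to the trichloromethyl group.

In the calculation the reacting atoms form a ring of six atoms at the saddle point, a chair. The carbonyl group on C3 is s-cis there: its oxygen lies on the same side of its bond to C3 as the forming double bond C3-C4.

No structure was relaxed in a solvent model: each such model acts on the gas-phase geometries as they are; the barriers told here are electronic energies, all at B3LYP-D3(BJ)/def2-SVP; a barrier is counted from the reactant at its lowest located minimum.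

This step has a barrier of 29.4 kcal/mol in the gas phase and one of 27.7 kcal/mol in a conductor-like polarizable continuum model of acetonitrile; that makes a shift of -1.7 kcal/mol.

Among the steps counted for the class, 395 in all, the median shift of the barrier is -1.9 kcal/mol; eight of ten lie between -3.3 kcal/mol and -0.4 kcal/mol; this step is one of the counted; it lies within that span.

As for a further step of this class, take 1.9 kcal/mol off the value in the gas phase, and the result estimates that step's barrier in the conductor-like model of acetonitrile, in most cases within 1.5 kcal/mol, the span's greatest distance from the median; the margin speaks of the shift alone and leaves open whether the continuum model is right; the margin of this class is larger than half of its median shift (1.5 kcal/mol against 1.9 kcal/mol): in eight of ten counted steps the barrier shifts the same way, by -3.3 kcal/mol at one end and -0.4 kcal/mol at the other.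

Taking this step as the case, 29.4 kcal/mol less 1.9 kcal/mol is 27.5 kcal/mol, while the conductor-like model of acetonitrile gives 27.7 kcal/mol, a distance of 0.2 kcal/mol, inside the margin; without the 1.9 kcal/mol of the rule the gap is 1.7 kcal/mol.

How often such an estimate holds was counted on some computed cases of the class; for further cases it may hold less often.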